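Which bonds change in `C[C@@H:6]([CH3:4])[Se@@:5](c1ccc([N+](=O)[O-])cc1)=[O:1]>>C[CH:6]=[CH2:4].O=[N+]([O-])c1ccc([Se:5][OH:1])cc1`, and how high is the barrier of this step?

One bond forms and two break: H4-O1 forms, and H4-C4 and C6-Se5 break. As drawn, from left to right, this step is a selenoxide syn elimination. Let us take the structures slowly, beginning with the one reactant. It is a neutral selenium compound, and its Se5 carries three things: the oxygen O1, drawn with a double bond to selenium; a benzene ring; and the secondary carbon C6. The benzene ring bears a nitro group para to selenium, drawn with a positive nitrogen and one negative oxygen. C6 carries one hydrogen, a methyl group and another carbon, C4, which is a methyl carbon as well. One of the three hydrogens on C4 is H4. Now trace the drawn connections: O1 is bound to Se5, Se5 to C6, C6 to C4, and C4 to H4, and the new bond H4-O1 joins the two ends of that chain. The one reactant gives two molecules. C4-C6 rises to a double bond in propene, where C4 is a methylene end and C6 bears the methyl group and one hydrogen. In the other product, Se5 bears the benzene ring and O1, Se5-O1 drops to a single bond, and O1 bears the former H4 as a hydroxyl group.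

The two barriers told here count from the reactant at its lowest located minimum; in this class one molecule passes through the saddle point; all at B3LYP-D3(BJ)/def2-SVP, geometries and harmonic frequencies too, as an ideal gas at 298.15 K and 1 atm. A free energy of activation holds more than the electronic barrier: the changes in zero-point energy and thermal enthalpy, and the entropy change times minus the temperature. A correction of -3.3 kcal/mol leads from this step's barrier of 16.7 kcal/mol in electronic energy to 13.4 kcal/mol in free energy. Four in five of 74 counted steps of the class show a correction from -4.2 kcal/mol to -3.1 kcal/mol, median -3.5 kcal/mol; this step's correction lies inside that range. To estimate a further step of this class, take 3.5 kcal/mol off its electronic barrier and expect to be within 0.7 kcal/mol, as for at least four in five counted steps. Here: 13.2 kcal/mol with the median correction, 13.4 kcal/mol by the calculation: 0.2 kcal/mol apart, inside the margin. B3LYP-D3(BJ)/def2-SVP puts this step's electronic barrier too low: on the same geometries ωB97M-V/def2-TZVP gives 25.1 kcal/mol.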